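`C[Si:3](C)(C)[C:7](c1ccco1)=[O:5]`

Three methyl groups stand on the silicon atom Si3, and a furan ring stands on the carbon atom C7, joined through the ring carbon next to the ring oxygen. The furan has five ring atoms, one of them an oxygen. That ring oxygen is a different atom from O5, which stands outside the ring.

What does the step look like as drawn? The reaction is `C[Si:3](C)(C)[C:7](c1ccco1)=[O:5]>>C[Si:3](C)(C)[O:5][C:7]c1ccco1`.

As drawn, from left to right, this step is a 1,2-shift of silicon from carbon to oxygen in an acylsilane.

What is the molecule on the left? It is `C[Si:3](C)(C)[C:7](=[O:5])c1ccco1`, an acylsilane, in which C7 carries a double bond to O5 and a single bond to Si3. Si3 and O5 are both bonded to C7 here and have no bond to each other.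

What is the molecule on the right? It is `C[Si:3](C)(C)[O:5][C:7]c1ccco1`, a siloxycarbene, neutral as drawn, in which O5 bridges Si3 and C7. C7 is the carbene carbon.

Which bonds are new and which are gone? Si3-O5 is the new bond on the product side. Si3-C7 is lost. C7-O5 drops to a single bond.

How many neighbours do the two atoms around that last bond have? C7 has three on the left and two on the right. O5 has one on the left and two on the right.

The class is one in which one molecule becomes another; geometries, harmonic frequencies and energies are all computed at B3LYP-D3(BJ)/def2-SVP in the gas phase; the two reaction energies told here are taken between the reactant and the product, each at its lowest located minimum, as the product side's energy less the reactant side's.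

This step's reaction energy is 27.2 kcal/mol in electronic energy and 26.6 kcal/mol with zero-point energy: a correction of -0.6 kcal/mol.

The correction is a change in zero-point energy, the energy that every vibration keeps even at absolute zero: as many molecules leave as entered, and what changes is how stiff the vibrations are.

For the 14,077 computed steps of whatever class in which one molecule becomes another, the largest with 26 non-hydrogen atoms, the middle one of the corrections is 0.0 kcal/mol; four in five stay between -0.9 kcal/mol and +1.8 kcal/mol; for a step whose class is not counted, that gives: the electronic reaction energy as it stands, margin 1.8 kcal/mol.

Within the class, over 105 counted steps, the correction has its median at -0.7 kcal/mol; -0.9 kcal/mol to -0.3 kcal/mol holds four of five; this step lies inside that range.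

For a further step of the class: take 0.7 kcal/mol off its electronic reaction energy to obtain the one with zero-point energy; margin 0.4 kcal/mol, as far as that range reaches from the median; neither margin says how accurate a reaction energy is at this level: each measures the spread of the correction.

This step by the coarser rule: 27.2 kcal/mol unchanged, against 26.6 kcal/mol from the calculation, a gap of 0.6 kcal/mol, inside that rule's margin of 1.8 kcal/mol.

The class's rule on this step: 27.2 kcal/mol less 0.7 kcal/mol gives 26.5 kcal/mol, 0.1 kcal/mol from the computed 26.6 kcal/mol, inside the class's margin of 0.4 kcal/mol; on this step the class's rule is the closer of the two.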